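`Fc1ccccc1[C:4]#[N+:7][O-:2].FC(F)(F)[C:9]#[CH:5]>>Fc1ccccc1-[c:4]1[n:7][o:2][cH:5][c:9]1C(F)(F)F`

`Fc1ccc([C:4]#[N+:7][O-:2])cc1.FC(F)(F)[C:9]#[CH:5]>>Fc1ccc(-[c:4]2[n:7][o:2][cH:5][c:9]2C(F)(F)F)cc1`

The two reactions shown share their class: either one, taken from left to right as drawn, is a 1,3-dipolar cycloaddition of a nitrile oxide to an alkyne.

The single change between the two structures is the place of one fluorine atom on the phenyl ring: in the 2-fluorophenyl member it stands on the ring carbon next to the carbon joined to C4, and in the 4-fluorophenyl member on the ring carbon opposite that carbon. On the left-hand side of each reaction stand two separate molecules. One is the nitrile oxide, in which C4 is triple-bonded to N7, and N7, with a formal positive charge, is bonded to O2, with a formal negative charge. The other is the alkyne, with C9 triple-bonded to C5, a trifluoromethyl group on C9 and a hydrogen atom on C5. On the right-hand side stands one molecule with a five-membered ring, running from C4 through N7, O2, C5 and C9 back to C4, and the two formal charges are gone. The right-hand side has two bonds that the left-hand side lacks: C4-C9 and O2-C5. The triple bonds C4-N7 and C9-C5 are gone, and each of these atom pairs stays joined by a bond of the ring. The fluorophenyl group sits on C4, an atom whose bonds change, on both sides. The fluorine atom is further off: three bonds from C4 in the 2-fluorophenyl member, five bonds from C4 in the 4-fluorophenyl member.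

The same structures, those optimised in the gas phase, are used in both media; which member has the lower, that is the more negative, reaction energy is said only for differences above 1.0 kcal/mol; the four reaction energies are electronic energies, computed at B3LYP-D3(BJ)/def2-SVP; for both members the reaction energy is taken between the separate, relaxed molecules of the two sides, right-hand side less left-hand side.

In the gas phase, -84.6 kcal/mol is computed as the reaction energy of the 2-fluorophenyl member, -86.0 kcal/mol as that of the 4-fluorophenyl member; the difference comes to 1.4 kcal/mol, and the lower value belongs to the 4-fluorophenyl member.

In a conductor-like polarizable continuum model of toluene the reaction energy of the 2-fluorophenyl member is -83.8 kcal/mol and that of the 4-fluorophenyl member -84.8 kcal/mol; the two differ by 1.0 kcal/mol: too close to call.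

Run the 4-fluorophenyl member's reaction forwards and the 2-fluorophenyl member's backwards, on paper: the energy of that exchange is the 4-fluorophenyl member's reaction energy less the 2-fluorophenyl member's.

The 2-fluorophenyl member's reaction energy shifts by +0.8 kcal/mol between the gas phase and the conductor-like model of toluene; the 4-fluorophenyl member's shifts by +1.2 kcal/mol; that takes the difference from -1.4 kcal/mol to -1.0 kcal/mol: a change of 0.4 kcal/mol.

In this class, where 245 pairs of 172 reactions are counted, the median shift of a reaction energy is 1.2 kcal/mol in size, the median change of a difference 0.2 kcal/mol; eight in ten differences change by 0.4 kcal/mol or less; for the 156 pairs that can be ranked in the gas phase, the ranking in the conductor-like model of toluene is the same in 147, reversed in none and too close to call in 9; this pair is one of the pairs counted for the class.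

For a pair of the class that was not counted, take the difference as it stands in the gas phase and use that value in the conductor-like model of toluene: eight pairs out of ten stay within 0.4 kcal/mol; the ranking is kept in 147 of 156 ranked pairs; for a single reaction energy the median shift is 1.2 kcal/mol: at least twice a difference's 0.2 kcal/mol; whether the continuum model is right in itself, these counts do not say.

This pair: a change of 0.4 kcal/mol in the difference, within the 0.4 kcal/mol that covers eight pairs in ten; the ranking that can be given in the gas phase, with the 4-fluorophenyl member lower, is too close to call in the conductor-like model of toluene.

How often such an estimate holds was counted on some computed cases of the class; for further cases it may hold less often.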